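Five atoms make up the ring at the saddle point of `[CH2:7]=[S+:9][O-:1].C[C:6]#[C:4]C=O>>C[C:6]1=[C:4](C=O)[O:1][S:9][CH2:7]1`: C7, S9 and O1 from `[CH2:7]=[S+:9][O-:1]`, C4 and C6 from `C[C:6]#[C:4]C=O`. As drawn, from left to right, this step is a 1,3-dipolar cycloaddition of a sulfine (a thiocarbonyl oxide) to an alkyne. Reading the drawing as a synthetic chemist, I see a methyl group on C6, an aldehyde group on C4 and a methylene end at C7. Two new bonds close the ring: C7-C6 forms at the methyl-bearing carbon, and O1-C4 forms at the aldehyde-bearing carbon. C7-S9 drops to a single bond. C6-C4 is drawn triple on the left and double on the right, and the formal charges on S9 and O1 are gone on the right-hand side.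

Anyone planning this step wants to know two things. How high is the barrier? And how far does that number differ from one level of theory to another? The saddle point and the minima on both sides were optimised at B3LYP-D3(BJ)/def2-SVP. The other two levels, B3LYP-D3(BJ)/6-31G(d) and M06-2X/6-31G(d), are single points on those geometries.

From here on, energies are given in electronic energy at B3LYP-D3(BJ)/def2-SVP in the gas phase, unless something else is named, and a barrier is counted from the separated molecules. Keep the functional and change the basis set: going from B3LYP-D3(BJ)/def2-SVP to B3LYP-D3(BJ)/6-31G(d)//B3LYP-D3(BJ)/def2-SVP, in electronic energy in the gas phase, moves the barrier, counted from the separated molecules, by 0.7 kcal/mol, which counts as about the same. Now let both the functional and the basis set differ from the geometry's own level: going from B3LYP-D3(BJ)/def2-SVP to M06-2X/6-31G(d)//B3LYP-D3(BJ)/def2-SVP, in electronic energy in the gas phase, raises the barrier, counted from the separated molecules, by 3.5 kcal/mol.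

That leaves the barriers themselves. On the geometries optimised at B3LYP-D3(BJ)/def2-SVP, the saddle point's and those of the minima on both sides, the barrier in electronic energy above the separated molecules in the gas phase comes to 10.6 kcal/mol at B3LYP-D3(BJ)/def2-SVP, 10.0 kcal/mol at B3LYP-D3(BJ)/6-31G(d) and 14.1 kcal/mol at M06-2X/6-31G(d).

What does the whole step release on the way to the product? In the calculation, the step to `CC1=C(C=O)OSC1` comes with a reaction energy of -65.9 kcal/mol in electronic energy between the separate, relaxed molecules of the two sides at B3LYP-D3(BJ)/def2-SVP in the gas phase. Next in line is a reaction energy of -64.6 kcal/mol in electronic energy between the separate, relaxed molecules of the two sides at B3LYP-D3(BJ)/6-31G(d)//B3LYP-D3(BJ)/def2-SVP in the gas phase. The third level brings a reaction energy of -69.9 kcal/mol in electronic energy between the separate, relaxed molecules of the two sides at M06-2X/6-31G(d)//B3LYP-D3(BJ)/def2-SVP in the gas phase. Outside that comparison, ωB97M-V/def2-TZVP, which benchmarks usually find more accurate, gives this step a barrier of 21.2 kcal/mol and a reaction energy of -52.2 kcal/mol on the same geometries.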